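A methyl group on one bridgehead carbon and a single hydrogen on the other are what the drawing shows at the reacting atoms, with an ester and a sulfone on the carbons next to them: `COC(=O)[C@H]1[C@@H](S(C)(=O)=O)[C@H:5]2[CH:4]=[N:2][C@:1]1(C)[N:9]=[N:7]2>>COC(=O)[C@H]1[C@@H](S(C)(=O)=O)[CH:5]=[CH:4][N:2]=[C:1]1C.[N:7]#[N:9]`. The step drawn here, read from left to right, is a retro-Diels-Alder loss of dinitrogen from the bicyclic adduct of an azine and an alkene.

The reactant is a bicycle with C1 and C5 as its bridgehead carbons, and three bridges of two atoms each run between them. One bridge is the azo unit, with N9 bonded to C1, N7 bonded to C5 and a double bond between the two nitrogens. The second is the imine unit, with N2 bonded to C1, C4 bonded to C5 and a double bond between C4 and N2; C4 bears one hydrogen. The third is a saturated two-carbon bridge: the carbon bonded to C1 bears the methyl ester group, the carbon bonded to C5 bears the methylsulfonyl group, and each of the two bears one hydrogen.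

Two bonds break, C1-N9 and N7-C5, and the azo bridge leaves as dinitrogen, in which N9-N7 rises to a triple bond. What remains is a six-membered ring with N2 as its one nitrogen. In that ring C1-N2 rises to a double bond, C5-C4 rises to a double bond and C4-N2 drops to a single bond. C1 and C5 now have three neighbours each.

The geometries come from B3LYP-D3(BJ)/def2-SVP; the barriers, electronic energies in the gas phase, count from the reactant at its lowest located minimum. This step's barrier reads 5.2 kcal/mol at B3LYP-D3(BJ)/def2-SVP and 4.1 kcal/mol at B3LYP-D3(BJ)/def2-TZVP, a move by -1.1 kcal/mol. The 376 steps of its class computed alike show -1.3 kcal/mol in the median for that change, eight of ten between -1.5 kcal/mol and -1.1 kcal/mol: this step lies at the upper edge of that span. A next step of this class computed alike: its barrier at B3LYP-D3(BJ)/def2-SVP plus the class's median, give or take 0.2 kcal/mol, is what to expect at B3LYP-D3(BJ)/def2-TZVP: it held in eight of ten or more of these steps. With nothing added this step's barriers at B3LYP-D3(BJ)/def2-SVP and at B3LYP-D3(BJ)/def2-TZVP lie 1.1 kcal/mol apart; with the median added the sum reads 3.9 kcal/mol and misses by 0.2 kcal/mol: within the allowance. This step belongs to the 376 steps counted.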